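How high is the barrier when the cyclohexane ring of this urea leaves its chair? Before touching any energy, I want to read the drawing carefully: `CC(C)S(=O)(=O)c1c(Cl)ccc(NC(=O)[NH:5][C@@H:7]2[CH2:1][CH2:8][CH2:3][CH2:4][C@@H:2]2[CH3:6])c1O`. No bond forms or breaks: this is a cyclohexane ring leaving its chair. The ring runs C2-C4-C3-C8-C1-C7, and the bond from C7 back to C2 closes it. Substituents sit on C2 and C7, which are bonded neighbours, while C1, C8, C3 and C4 carry only hydrogens. C2 holds the methyl carbon C6. C7 holds N5, a urea nitrogen, and from there the chain runs through the carbonyl and the second urea nitrogen to a benzene ring. Going round that benzene ring from the carbon bearing the urea, I find a hydroxyl group, then an isopropylsulfonyl group, then a chlorine. The drawing fixes the stereocentres at C2 and C7, and with no bond changing they stay as drawn throughout. What it leaves open is the shape of the ring. Which chair does the ring start in, and where do the methyl and the urea nitrogen point? What shape does it reach at the far end of the path? How deep is the ring's pucker at each point? The structures and energies were taken from OrbMol v2, a neural network potential. Start with the chair itself. The chair is the one in which C6 on C2 is equatorial and N5 on C7 is axial. Whether this chair is the lower of the two was not computed. Now the path as a whole. From the chair the ring goes over to a twist-boat. The potential imitates ωB97M-V in def2-TZVPD. The ring's puckering amplitude goes from 0.56 Å in the chair to 0.57 Å at the saddle point and to 0.77 Å in the twist-boat. The zero is the starting form, in gas-phase electronic energy. Climbing from the chair to the transition state takes a barrier of 10.8 kcal/mol. A single starting conformer stands behind the barrier. The end lies 6.0 kcal/mol above the start, and the twist-boat sits behind a barrier of 4.8 kcal/mol for the way back. Other ways out of this chair, and the other chair, were not computed.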